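`Fc1ccc([N:6]=[N+:2]=[N-:8])cc1.C[C:7]#[C:4]Br`

Two new bonds have to be made here: N6-C4 forms between the azide nitrogen that carries the aryl ring and the alkyne carbon that carries bromine, and N8-C7 forms between the terminal azide nitrogen and the alkyne carbon that carries the methyl group. Nothing has to be broken outright. Three other bonds stay between the same atoms and end up as ring bonds: N6-N2 and N2-N8, both drawn double in the azide, and C4-C7, drawn triple in the alkyne. The whole reaction with its labels: `Fc1ccc([N:6]=[N+:2]=[N-:8])cc1.C[C:7]#[C:4]Br>>C[c:7]1[n:8][n:2][n:6](-c2ccc(F)cc2)[c:4]1Br`.

The azide is `[N-:8]=[N+:2]=[N:6]c1ccc(F)cc1`, a benzene ring with the azide group on one carbon and fluorine on the opposite carbon. Its three nitrogens form a chain: N6 is bonded to the ring, N2 in the middle carries the formal plus charge, and N8 at the open end carries the formal minus charge. The alkyne is `C[C:7]#[C:4]Br`, where C7 bears the methyl group and C4 bears bromine, with no hydrogen on either alkyne carbon.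

The product is the triazole `C[c:7]1[n:8][n:2][n:6](-c2ccc(F)cc2)[c:4]1Br`, drawn without formal charges. Its ring has five atoms, three nitrogens and two carbons; going round, that is N6, N2, N8, C7, C4 and back to N6. Every group stays on the atom it started on: the fluorophenyl group on N6, bromine on C4, the methyl group on C7. N2 and N8 carry no group. Bromine and the aryl group therefore stand on neighbouring ring atoms, and the methyl group stands on the carbon beside N8. All atoms of both reactants are in the product.

For this reaction's class there is a card, counted over 56 reactions that we computed ourselves; as drawn, each is a 1,3-dipolar cycloaddition of an azide to an alkyne, and each has a path that joins its two ends; all of them pair an azide with an internal alkyne or ethyne. The level is ωB97M-V/def2-TZVP//B3LYP-D3(BJ)/def2-SVP in the gas phase, the energies are electronic, and a barrier counts from the separated molecules. Eight of ten barriers of the card lie between 15.1 kcal/mol and 21.6 kcal/mol; the median is 20.0 kcal/mol. The card's test on itself: each member is left out in turn and given the median of the others; the mean absolute error is 2.0 kcal/mol, and 75% of the estimates lie within two kcal/mol. This reaction's own estimate, made without it, is 19.9 kcal/mol. The calculation gives a barrier of 21.1 kcal/mol. This barrier lies inside the span in which eight of ten of the card's barriers lie. At 1.2 kcal/mol too low, the estimate's miss is smaller than the card's mean error of 2.0 kcal/mol. At the saddle point, N6-C4 measures 2.15 Å to 2.30 Å in eight of ten of the card's reactions, 2.23 Å by the card's estimate and 2.26 Å in the calculation; N8-C7 measures 2.12 Å to 2.25 Å in eight of ten of the card's reactions, 2.16 Å by the card's estimate and 2.17 Å in the calculation. As judged by how far its bonds have changed, the saddle point is early.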